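The ring of atoms in which the bonds change comes out of this reaction as drawn: `Cl/[CH:8]=[CH:2]/[CH:6]=[CH2:4].N#C[C:5](C#N)=[CH2:3]>>N#C[C:5]1(C#N)[CH2:4][CH:6]=[CH:2][C@@H:8](Cl)[CH2:3]1`. At the transition state the reacting atoms C4, C6, C2, C8, C3 and C5 form a ring of six atoms. C4-C5 and C8-C3 are the new bonds. C4-C6 drops to a single bond, C2-C8 drops to a single bond, C5-C3 drops to a single bond, and C6-C2 rises to a double bond.

As drawn, from left to right, this step is a Diels-Alder reaction.

How high does the path climb to reach that saddle point, and does one saddle point carry only one number? An answer needs a convention: the level is ωB97M-V/def2-TZVP//B3LYP-D3(BJ)/def2-SVP in the gas phase, the energies are given in electronic energy and a barrier is counted from the separated molecules, unless something else is named. Under it the step has a barrier of 15.7 kcal/mol in electronic energy above the separated molecules at ωB97M-V/def2-TZVP//B3LYP-D3(BJ)/def2-SVP in the gas phase.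

What becomes of that number when the bare electronic energy gives way to the other kinds of energy? With zero-point energy included, the step has a barrier of 17.3 kcal/mol in electronic energy with zero-point energy above the separated molecules at ωB97M-V/def2-TZVP//B3LYP-D3(BJ)/def2-SVP in the gas phase. The same saddle point carries a barrier of 16.5 kcal/mol in enthalpy above the separated molecules at ωB97M-V/def2-TZVP//B3LYP-D3(BJ)/def2-SVP in the gas phase. In free energy the calculation arrives at a barrier of 30.0 kcal/mol in free energy (harmonic, 1 atm) above the separated molecules at ωB97M-V/def2-TZVP//B3LYP-D3(BJ)/def2-SVP in the gas phase.

And the soft vibrations? In the treatment of low modes after Grimme, the entropy of each vibration lies between that of a harmonic oscillator and that of a free rotor, a softer vibration standing closer to the rotor, while zero-point energy and enthalpy stay harmonic. This treatment leads to a barrier of 30.5 kcal/mol in free energy (low modes after Grimme, 1 atm) above the separated molecules at ωB97M-V/def2-TZVP//B3LYP-D3(BJ)/def2-SVP in the gas phase.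

What does the standard state do? With the other standard state, the harmonic treatment yields a barrier of 28.1 kcal/mol in free energy (harmonic, 1 M) above the separated molecules at ωB97M-V/def2-TZVP//B3LYP-D3(BJ)/def2-SVP in the gas phase. The treatment after Grimme then yields a barrier of 28.6 kcal/mol in free energy (low modes after Grimme, 1 M) above the separated molecules at ωB97M-V/def2-TZVP//B3LYP-D3(BJ)/def2-SVP in the gas phase.

From where is the barrier counted? The two partners also form a complex, and that minimum is a starting point of its own. Counted from there, the step has a barrier of 18.3 kcal/mol in electronic energy above the complex of the two partners at ωB97M-V/def2-TZVP//B3LYP-D3(BJ)/def2-SVP in the gas phase. The free energy with low modes after Grimme comes out as a barrier of 21.2 kcal/mol in free energy (low modes after Grimme, 1 M) above the complex of the two partners at ωB97M-V/def2-TZVP//B3LYP-D3(BJ)/def2-SVP in the gas phase.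

How far apart do the two zeros lie?

Counted from the complex of the two partners the barrier in electronic energy at B3LYP-D3(BJ)/def2-SVP in the gas phase is 4.1 kcal/mol higher than counted from the separated molecules. Keep basis-set superposition in mind: with a double-zeta basis, partners that sit close use each other's basis functions, so the complex and the saddle point both come out a few kcal/mol too low relative to the separated molecules.

Where does the step lead? The path ends at the product `N#CC1(C#N)CC=C[C@@H](Cl)C1`.

The step has a -37.5 kcal/mol reaction energy in electronic energy between the minima at the two ends of the path at ωB97M-V/def2-TZVP//B3LYP-D3(BJ)/def2-SVP in the gas phase.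

It also has a -32.1 kcal/mol reaction energy in electronic energy between the minima at the two ends of the path at B3LYP-D3(BJ)/def2-SVP in the gas phase.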